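Two halogenated ketenes, `O=[C:9]=[CH:8]Br` in the bromo member and `O=[C:9]=[CH:8]Cl` in the chloro member, meet the same aldehyde, `[O:3]=[CH:1]c1ccc(F)cc1`. On the aldehyde side, the carbonyl carbon C1 bears the fluorinated aryl ring and is double-bonded to O3. On the ketene side, C9 is the central carbon, double-bonded to its own oxygen and to C8, and C8 bears one hydrogen and the halogen. The change is one atom, bromine for chlorine, and it sits directly on C8, an atom that gains a bond in this reaction. The new bonds are C8-C1 and C9-O3. The products, `O=C1O[C@H](c2ccc(F)cc2)[C@H]1Br` and `O=C1O[C@@H](c2ccc(F)cc2)[C@@H]1Cl`, each hold a four-membered ring of three carbons and one oxygen.

From these structures the forecaster reasoned that the halogen would act on the barrier in two ways. Chlorine should withdraw electron density the more strongly and should make C9 the more electrophilic. Bromine should bring more repulsion near the aryl group on C1 as C8-C1 closes. Its polarizability should partly offset the inductive edge of chlorine. The forecaster concluded that these effects would nearly cancel and that the two barriers would come out effectively the same, with a slight lean toward the chloro member.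

Energies are given in electronic energy at ωB97M-V/def2-TZVP//B3LYP-D3(BJ)/def2-SVP in the gas phase, unless something else is named, and a barrier is counted from the separated molecules. For the two barriers, the blind forecast that the two barriers would come out about the same does not hold: the barrier in electronic energy above the separated molecules at ωB97M-V/def2-TZVP//B3LYP-D3(BJ)/def2-SVP in the gas phase for the bromo member, 17.0 kcal/mol, is higher than that for the chloro member, 15.3 kcal/mol. The blind forecast of 0.5 kcal/mol for the gap between the two barriers in electronic energy above the separated molecules at ωB97M-V/def2-TZVP//B3LYP-D3(BJ)/def2-SVP in the gas phase came out 1.2 kcal/mol too small. In the calculation, the barrier in electronic energy above the separated molecules at ωB97M-V/def2-TZVP//B3LYP-D3(BJ)/def2-SVP in the gas phase of the chloro member lies 1.7 kcal/mol below that of the bromo member.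

Turning to the transition states, the charges are IAO charges and the bond orders are of Wiberg's kind, in the IAO basis, at B3LYP-D3(BJ)/def2-SVP. The halogen stands on C8, and the bond to ask about is C8-C1, which joins C8 to the aldehyde carbon; its counterpart is C9-O3. Bond by bond, at the transition state of the bromo member, C8-C1 is less advanced than C9-O3, and at the transition state of the chloro member, C9-O3 is further along than C8-C1. On C8, the atom that bears the halogen, the charge on C8 at the transition state of the chloro member, -0.35 e, is more positive than that at the transition state of the bromo member, -0.40 e. Across the remaining measures, the two members are about the same in the mean share of their change in bond order that the two forming bonds have made, the charge on C9, the charge on C1, the charge on O3 and the synchronicity, all at the transition state. For the step as a whole, the reaction energy in electronic energy between the separate, relaxed molecules of the two sides at ωB97M-V/def2-TZVP//B3LYP-D3(BJ)/def2-SVP in the gas phase for the chloro member, -34.1 kcal/mol, is lower than that for the bromo member, -32.7 kcal/mol. Beside these stands a second pair of barriers: the barrier in electronic energy above the separated molecules at B3LYP-D3(BJ)/def2-SVP in the gas phase for the chloro member, 8.9 kcal/mol, is lower than that for the bromo member, 10.5 kcal/mol.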